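`Clc1ccc([C:2]2=[CH:5][C:9](=[O:3])[C:4](=[O:7])[O:8]2)cc1>>Clc1ccc([C:2]([CH:5]=[C:9]=[O:3])=[O:8])cc1.[C-:4]#[O+:7]`

`FC(F)[C:2]1=[CH:5][C:9](=[O:3])[C:4](=[O:7])[O:8]1>>FC(F)[C:2]([CH:5]=[C:9]=[O:3])=[O:8].[C-:4]#[O+:7]`

Each of the two reactions drawn here, read from left to right, is a loss of carbon monoxide from a furan-2,3-dione to an alpha-oxoketene.

The 4-chlorophenyl member and the difluoromethyl member start from the same five-membered ring of four carbons and one oxygen. Walk round it and you meet C2, C5, C9, C4 and O8, then C2 again. C2 and C5 share a double bond, and C5 carries one hydrogen. C9 and C4 are neighbouring carbonyl carbons, C9 holding O3 and C4 holding O7. O8 is the ring oxygen, bonded to both C4 and C2.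

In both reactions two bonds break, O8-C4 and C4-C9, and none forms. C4 leaves the ring with O7 as carbon monoxide, and C4-O7 rises to a triple bond. The rest opens into a chain: O8-C2 rises to a double bond, C5-C2 drops to a single bond, and C9-C5 rises to a double bond. C2 is now a ketone carbonyl carbon, and C9 is the ketene carbon, standing between C5 and O3.

The one group that is changed sits on C2: a 4-chlorophenyl ring in the 4-chlorophenyl member, a difluoromethyl group in the difluoromethyl member. C2 is bonded to the same atoms on both sides of the arrow, and it is the direct neighbour of O8, an atom of one breaking bond. Each reaction gives carbon monoxide and an open-chain alpha-oxoketene that still carries the group on C2.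

Electronic energy and the gas phase hold for every barrier here; no structure is optimised anew for either level: the geometries are those of B3LYP-D3(BJ)/def2-SVP; no lower barrier is named where the two lie within 1.0 kcal/mol; both members' barriers are counted from the reactant at its lowest located minimum.

At M06-2X/def2-TZVP, the 4-chlorophenyl member has a barrier of 29.1 kcal/mol and the difluoromethyl member one of 25.2 kcal/mol: the difluoromethyl member has the lower one, by 3.9 kcal/mol.

At ωB97M-V/def2-TZVP the barrier is 27.8 kcal/mol for the 4-chlorophenyl member and 24.6 kcal/mol for the difluoromethyl member; the gap is 3.2 kcal/mol, and the lower barrier is the difluoromethyl member's.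

Between M06-2X/def2-TZVP and ωB97M-V/def2-TZVP the two barriers move by -1.3 kcal/mol (the 4-chlorophenyl member) and -0.6 kcal/mol (the difluoromethyl member); with its sign, as the difluoromethyl member's barrier less the 4-chlorophenyl member's, the gap reads -3.9 kcal/mol and then -3.2 kcal/mol: a move of 0.7 kcal/mol.

Taking the counted pairs of the class together, 345 pairs of 238 reactions, the same change of level moves a barrier by 1.2 kcal/mol in the median and a pair's gap by 0.2 kcal/mol, sizes without sign; eight of ten gaps move by 0.6 kcal/mol or less; the order that is called at M06-2X/def2-TZVP, in 196 pairs, stands at ωB97M-V/def2-TZVP in 186, is turned round in none and is too close to call in 10; this pair is one of those counted.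

When a further pair of the class is taken up, carry the gap over from M06-2X/def2-TZVP to ωB97M-V/def2-TZVP unchanged and allow 0.6 kcal/mol, which covers eight cases of ten; against a gap's 0.2 kcal/mol, a barrier's own median move is 1.2 kcal/mol: twice as much or more; how true either level is lies outside these numbers.

With 0.7 kcal/mol, the move of this pair's gap lies beyond the 0.6 kcal/mol that eight of ten keep; the order of the two holds, with the difluoromethyl member the lower at M06-2X/def2-TZVP as at ωB97M-V/def2-TZVP.

How often such an estimate holds was counted on some computed cases of the class; for further cases it may hold less often.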